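Let us put the two molecules on the board and read off what sits where. The first is `CC(=O)[CH:4]=[N+:3]=[N-:7]`. Its end carbon C4 carries a hydrogen and an acetyl group, C4 is bonded to the central nitrogen N3, and N3 is bonded to the end nitrogen N7, which carries nothing at all. The second is `COC[C:8]#[C:2]C`. Its triple bond joins C8 to C2, with a methoxymethyl group on C8 and a methyl group on C2.

Which end goes to which? Two bonds form on each path, and there are two ways of pairing the ends. We draw path 2 as `CC(=O)[CH:4]=[N+:3]=[N-:7].COC[C:8]#[C:2]C>>COC[C:8]1=[C:2](C)[N:7]=[N:3][C@@H:4]1C(C)=O`. Here C4-C8 forms and N7-C2 forms, and the product is `COC[C:8]1=[C:2](C)[N:7]=[N:3][C@@H:4]1C(C)=O`, with the methoxymethyl group on the ring carbon next to C4 and the methyl group on the ring carbon next to N7. Path 1 we draw as `CC(=O)[CH:4]=[N+:3]=[N-:7].COC[C:8]#[C:2]C>>COC[C:8]1=[C:2](C)[C@H:4](C(C)=O)[N:3]=[N:7]1`. Here C4-C2 forms and N7-C8 forms, and the product is `COC[C:8]1=[C:2](C)[C@H:4](C(C)=O)[N:3]=[N:7]1`, with the methyl group on the ring carbon next to C4 and the methoxymethyl group on the ring carbon next to N7. The diazo molecule enters both drawings in one way, and C2 and C8 trade partners. In each product the ring holds five atoms: C4, N3, N7, C2 and C8. C4-N3 drops to a single bond on both paths, and C8-C2 is drawn double in both products.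

The forecaster reasoned that C4 would stay the nucleophilic end of the diazo molecule and that N7 would be its electrophilic end. It reasoned that the ether oxygen would pull electron density through the methylene and leave C8 slightly poorer in electrons. It concluded that C2 should then pair best with C4, a mistaken inference, since those premises would pair the nucleophilic C4 with C8. The forecaster argued that the methoxymethyl group would sit better beside the bare N7 than beside C4 with its acetyl group. The forecaster expected that path 1 would have the lower barrier.

Now for the energies. Unless something else is named, an energy here is an electronic energy at ωB97M-V/def2-TZVP on geometries from B3LYP-D3(BJ)/def2-SVP in the gas phase and a barrier is counted from the separated molecules. The blind forecast that path 1 would have the lower barrier does not hold: the barrier in electronic energy above the separated molecules at ωB97M-V/def2-TZVP//B3LYP-D3(BJ)/def2-SVP in the gas phase on path 2, 18.8 kcal/mol, and that on path 1, 18.5 kcal/mol, are about the same.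

Let us walk up to the two saddle points and look at them. At each transition state the reacting atoms form a ring of five atoms, and the carbonyl group on C4 is s-trans. By bond order is meant the Wiberg bond order in the IAO basis, at B3LYP-D3(BJ)/def2-SVP. We mark the two forming bonds as dashed lines on the first drawing, and the optimised structure has 2.27 Å for C4-C8 and 2.22 Å for N7-C2 at the transition state of path 2. C4-C8 and N7-C2 are about equally far along at the transition state of path 2. Across the fork, the dashed lines of the second drawing measure 2.27 Å for C4-C2 and 2.21 Å for N7-C8 at the transition state of path 1.

How far along the road from the separate molecules do these structures stand? The transition state is early in both paths. Setting the two side by side, the two paths are about the same in the mean share of their change in bond order that the two forming bonds have made and the synchronicity, all at the transition state. What tells them apart on the board is the pairing of the ends, with the methoxymethyl group facing C4 on one drawing and N7 on the other.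

Now we put the two barriers next to each other. The barrier in electronic energy above the separated molecules at ωB97M-V/def2-TZVP//B3LYP-D3(BJ)/def2-SVP in the gas phase of path 1 and that of path 2 lie 0.3 kcal/mol apart, which counts as about the same. Path 1 and path 2 lie too close to name a winner.

Past the saddle points, each path closes its own ring. The reaction energy in electronic energy between the separate, relaxed molecules of the two sides at ωB97M-V/def2-TZVP//B3LYP-D3(BJ)/def2-SVP in the gas phase on path 2, -50.1 kcal/mol, and that on path 1, -49.5 kcal/mol, are about the same.

One more line for the board: the same two barriers at the level of the geometries. The barrier in electronic energy above the separated molecules at B3LYP-D3(BJ)/def2-SVP in the gas phase on path 2, 14.7 kcal/mol, and that on path 1, 14.5 kcal/mol, are about the same.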